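`CC[C:4](=[C:9]=[O:1])[C:8](C)=[O:6].FC(F)(F)[CH:5]=[O:10]`

Groups first, straight from the drawing. An ethyl group sits on C4 of the ketene `CC[C:4](=[C:9]=[O:1])[C:8](C)=[O:6]`, and a methyl group sits on C8, the ketone carbon attached to C4. O6 is the oxygen of that ketone; the ketene carbon C9 ends in O1. Its partner is the aldehyde `FC(F)(F)[CH:5]=[O:10]`, where C5 bears a trifluoromethyl group and one hydrogen, and O10 is the carbonyl oxygen. The right side is a single molecule, `CC[C:4]1=[C:8](C)[O:6][C@@H:5](C(F)(F)F)[O:10][C:9]1=[O:1]`, with one six-membered ring.

As drawn, from left to right, this step is a [4+2] cycloaddition of an alpha-oxoketene with a carbonyl compound to a 1,3-dioxin-4-one.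

Two bonds are new there: O6-C5 forms, tying the ketone oxygen to the aldehyde carbon, and C9-O10 forms, tying the aldehyde oxygen to the ketene carbon. No atom pair loses its bond outright; the losses are double bonds. C5-O10 drops to a single bond, and O6-C8 drops to a single bond. C4-C9 drops to a single bond as well, while C8-C4 rises to a double bond. With O6 and O10 both on it, C5 is now an acetal carbon, and it is drawn as a stereocentre of one configuration. C9, with O10 on it, is the carbonyl carbon of a cyclic ester. O6 is an enol ether oxygen, attached to C8 of the new double bond.

A single level serves throughout, B3LYP-D3(BJ)/def2-SVP in the gas phase, for geometries and harmonic frequencies too; a reaction energy here is the product side's energy less the reactant side's, taken between the separate, relaxed molecules of the two sides; the class is one in which two molecules become one. The correction of this step is +5.0 kcal/mol: its reaction energy is -36.5 kcal/mol in electronic energy and -31.5 kcal/mol with zero-point energy. Every vibration keeps some energy even at absolute zero, its zero-point energy; two molecules end as one, so free motion has turned into further vibrations, and the product side holds more zero-point energy. Over 22,029 computed steps of every class in which two molecules become one (up to 28 non-hydrogen atoms), the middle one of the corrections is +4.5 kcal/mol; four in five stay between +3.4 kcal/mol and +5.6 kcal/mol; a step of an unknown class can go by this: add 4.5 kcal/mol to its electronic reaction energy, give or take 1.1 kcal/mol. That count is mostly of cycloadditions, though, and a whole class of any kind can lie outside its margin. In this class by itself 473 steps are counted: a median correction of +5.1 kcal/mol, with four in five from +4.4 kcal/mol to +6.4 kcal/mol; this step lies inside that range. The reaction energy with zero-point energy of a further step of this class is estimated by its electronic reaction energy plus 5.1 kcal/mol, the margin being 1.3 kcal/mol (how far that range reaches from its median); a margin here is on the correction alone, not on the reaction energy's own accuracy. Here the rule by the count of molecules yields -32.0 kcal/mol and the calculation -31.5 kcal/mol: a gap of 0.5 kcal/mol, inside that rule's margin of 1.1 kcal/mol. The class's rule on this step: -36.5 kcal/mol plus 5.1 kcal/mol gives -31.4 kcal/mol, 0.1 kcal/mol from the computed -31.5 kcal/mol, inside the class's margin of 1.3 kcal/mol; here the class's rule comes nearer.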